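The ring of atoms in which the bonds change has six members at the transition state of `CO[C:3](=[CH2:5])[O:9][CH2:6][C:1](c1ccoc1)=[CH2:8]>>CO[C:3]([CH2:5][CH2:8][C:1](c1ccoc1)=[CH2:6])=[O:9]`, and its shape there is a boat. At the saddle point this ring runs C5, C3, O9, C6, C1, C8 and back to C5. The reactant explains the choice of these six atoms. C3 carries a methoxy group, a double bond to the methylene carbon C5 and a single bond to O9. O9 links C3 to the methylene carbon C6, and C6 is attached to C1. C1 carries the furan ring and a double bond to the terminal methylene carbon C8. The reactant therefore holds two carbon-carbon double bonds, C5-C3 and C1-C8, linked through O9 and C6, and C5 and C8 stand at the two ends of this six-atom chain.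

The product tells what has to happen. C5 and C8 are bonded to each other in the product, so C5-C8 forms. O9 is attached to C3 alone in the product, so O9-C6 breaks. C3-O9 rises to a double bond, which gives the carbonyl group of a methyl ester, and C5-C3 drops to a single bond. C6-C1 rises to a double bond and C1-C8 drops to a single bond. One bond thus forms, one breaks and four change order, and these six are exactly the links between neighbours in the ring of the saddle point. The five-membered furan ring and the methoxy group take no part in these changes. In the product, two methylene groups, C5 and C8, connect the ester carbon C3 to C1, and C1 bears the furan ring and the terminal methylene carbon C6. Reactant and product are isomers.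

Each number in a solvent rests on single points at the gas-phase geometries, in electronic energy at B3LYP-D3(BJ)/def2-SVP, and is set against the gas phase; the barrier is counted from the minimum at the reactant end of the path; up to 0.5 kcal/mol counts as about the same. For this rearrangement the calculation finds a barrier of 21.2 kcal/mol in the gas phase. In acetonitrile the conductor-like model lowers the barrier by 0.1 kcal/mol and SMD lowers it by 0.3 kcal/mol: both count as about the same as in the gas phase. In toluene the conductor-like model lowers the barrier by 0.1 kcal/mol and SMD lowers it by 0.6 kcal/mol: the first counts as about the same as in the gas phase. In the conductor-like model the barrier comes out about the same in acetonitrile and in toluene: 0.0 kcal/mol apart. The charges are IAO charges. The labelled atoms are, as drawn, the methylene carbons C5, C6 and C8, the carbons C3 and C1, and the oxygen O9; at them C5-C8 forms, O9-C6 breaks, C3-O9 and C6-C1 rise to double bonds, and C5-C3 and C1-C8 drop to single bonds. At the transition state the labelled atoms bear about as much charge, signs aside, as at the reactant end of the path. In every 100 steps computed alike whose labelled atoms bear about as much charge, signs aside, at the transition state, acetonitrile in the conductor-like model lowers the barrier in 51, raises it in 16 and leaves it about the same in 33: this step belongs to the 33 with about the same barrier; in SMD acetonitrile leaves this step's barrier about the same.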